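`CN(Cc1ccccc1)Cc1ccccc1[C:7](C)=[O:1].[IrH+:6]<-1<-2<-3<-4<-5([O:3]CC[NH:4]5C)<-[c]5([c]1([c-]2([c]4(C)[c]35C)C)C)C`

Begin with the organic partner, a ketone whose oxygen O1 is bonded only to C7, with no bond to the metal; C7 carries a methyl group and a benzene ring, and the next ring carbon holds a methylene leading to a nitrogen with a methyl and a benzyl group. Here is the step: `CN(Cc1ccccc1)Cc1ccccc1[C:7](C)=[O:1].[IrH+:6]<-1<-2<-3<-4<-5([O:3]CC[NH:4]5C)<-[c]5([c]1([c-]2([c]4(C)[c]35C)C)C)C>>CN(Cc1ccccc1)Cc1ccccc1[C@@H:7](C)[OH:1].[Ir+:6]<-1<-2<-3<-45(<-[c-]6(C)[c]1(C)[c]4(C)[c]3([c]26C)C)[O:3]CC[N:4]5C`. What sits on the metal? At the start Ir6 holds pentamethylcyclopentadienyl and an amino alkoxide. OrbMol v2 (a neural network potential) gave both geometries and energies. You also find the hydride H6 on Ir6 and H4 on N4, and a chain of carbon atoms joins N4 to O3, closing a five-membered ring with Ir6. In kind, the step is a transfer of two hydrogens, one from iridium and one from nitrogen, to a carbonyl group. As drawn, C7-H6 and O1-H4 form, and Ir6-H6 and N4-H4 break. This is one step of the cycle, from a complex taken as formed. The whole is neutral, as the charges drawn on the metal and on its ring cancel. The two molecules lie together as one complex at the start and at the end. The aromatic ring on C7 faces the ring ligand of Ir6, and the opposite arrangement was not computed.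

The forecaster had the structures, the type of step, the method and a remark on the start, but no number. The forecaster reasoned that the electron-donating ring ligand and the anionic oxygen O3 enriched the hydride, making it a good nucleophile toward C7, while the acidic proton on the metal-bound nitrogen was likely to hydrogen-bond to O1 from the outset. It judged that this pointed to a concerted but asynchronous outer-sphere step, with the hydride moving first, the proton following once O1 had turned basic, and no separate intermediate. It reasoned that the organised starting pair carried no cost of association, yet it judged that the conjugated aryl ketone and its crowding arm argued for a barrier above that of a simple ketone, though well under that of an uncatalysed transfer. The forecaster weighed the new carbon-hydrogen and oxygen-hydrogen bonds against the lost carbonyl pi bond, its conjugation and the metal hydride, counted pi donation from N4 and O3 and the new hydroxyl as easing the unsaturated amido centre, and judged the balance slightly uphill. At the transition state the forecaster pictured the hydride only partly transferred, still far from C7 and only a little stretched from Ir6.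

OrbMol v2 approximates ωB97M-V/def2-TZVPD; a small network taught at that level on like steps corrected its electronic energies. Now to the result: how tall is the barrier? Energies are gas-phase electronic energy, measured from the starting form. The step must cross a 20.8 kcal/mol barrier. Just one starting conformer and arrangement of the partners was followed. Electronic energies include no zero-point energy, and a hydrogen moves in this step. How did the forecast fare? For the barrier the guess was 10.5 kcal/mol, 10.3 kcal/mol too low. And the overall energy? The step ends 3.4 kcal/mol below its start. The forecast of 1.5 kcal/mol for end minus start lay 4.9 kcal/mol too high. The same top leaves a barrier of 24.2 kcal/mol for the way back.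

What happens to the hydride? At the outset Ir6-H6 is 1.59 Å, at the top 1.93 Å. The guess for Ir6-H6 in the transition structure, 1.73 Å, came out 0.20 Å too short. C7-H6 runs from 1.26 Å at the top to 1.09 Å at the finish. The guess of 1.60 Å for C7-H6 in the transition state was 0.34 Å too long. And the proton? N4-H4 is 1.02 Å at the outset and 1.06 Å at the top. At the finish O1-H4 measures 0.97 Å. The saddle-point length of O1-H4 is left out, as the method fixes it less well. O1-C7 is 1.22 Å at the outset, 1.31 Å at the top and 1.43 Å at the finish. Ir6-N4 goes from 2.15 Å through 2.13 Å at the top to 1.96 Å. At the outset Ir6-O3 is 2.08 Å, at the top 2.02 Å, at the finish 1.97 Å. At the top the angle Ir6-H6-C7 comes to 142°.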